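Question: take the step `C[C:7](/[CH:5]=[C:4](/C(F)(F)F)[CH:3]=[CH2:2])=[C:6]=O>>C[C:7]1=[CH:5][C:4](C(F)(F)F)=[CH:3][CH2:2][C:6]1=O` from its drawn structures through its transition state to its barrier and reaction energy.

At what C6-C2 distance does the molecule stand at its saddle point, and what does reaching it cost?

The step drawn here, read from left to right, is a six-electron ring closure of a dienylketene to a cyclohexa-2,4-dienone.

On the left, C6 is the ketene carbon, doubly bonded to oxygen and to C7. C7 carries a methyl group and is joined to C5. A double bond links C5 to C4, C4 carries the trifluoromethyl group, and a single bond leads on to C3, which is doubly bonded to the methylene end, C2. The two ends of this chain are C6 and C2, so one new bond, C6-C2, closes a ring of six carbon atoms, and none breaks. The drawing then demands a shift of every double bond along the chain. C7-C5 and C4-C3 rise to a double bond, while C6-C7, C5-C4 and C3-C2 drop to a single bond. The methyl group therefore sits next to the ketene carbon, and the trifluoromethyl group sits in the middle of the chain, away from both closing ends.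

Three things are open. How close are the two ends at the saddle point, how much have the chain bonds changed by then, and do the closing atoms shift in charge?

The optimised saddle point has a C6-C2 distance of 2.23 Å at the transition state, set beside a C6-C2 distance of 1.53 Å at the product end of the path.

By bond order is meant the Wiberg bond order in the IAO basis, by charge the IAO charge, at B3LYP-D3(BJ)/def2-SVP.

How far has the new bond come? The calculation shows C6-C2 with a bond order of 0.27 at the transition state, and C6-C2 stands at 26% of its change in bond order.

And the chain? The optimised structure has C7-C5 with a bond order of 1.28 and C4-C3 with a bond order of 1.21. The other three bonds of the chain show C6-C7 with a bond order of 1.42, C5-C4 with a bond order of 1.52 and C3-C2 with a bond order of 1.63.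

Along the path the bonds change in one stage.

The transition state is early.

What of the charges on the closing atoms? The ketene carbon has 0.44 e on C6 at the reactant end of the path and 0.40 e on C6 at the transition state. The methylene end has -0.28 e on C2 at the reactant end of the path and -0.32 e on C2 at the transition state.

How high is the climb, and where does the step end? Barriers are counted from the minimum at the reactant end of the path; unless something else is named they are given in electronic energy, in the gas phase, at B3LYP-D3(BJ)/def2-TZVP//B3LYP-D3(BJ)/def2-SVP.

The climb comes out as a barrier of 7.3 kcal/mol in electronic energy above the minimum at the reactant end of the path at B3LYP-D3(BJ)/def2-TZVP//B3LYP-D3(BJ)/def2-SVP in the gas phase.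

The ring closure ends with a reaction energy of -30.2 kcal/mol in electronic energy between the minima at the two ends of the path at B3LYP-D3(BJ)/def2-TZVP//B3LYP-D3(BJ)/def2-SVP in the gas phase.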